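`C[C@H]1C[C@@:1]2(O)[CH2:4][C@@H:3]12`

The hydroxyl group sits on C1 and a methyl-bearing ring carbon stands next to C3 in `C[C@H]1C[C@@:1]2(O)[CH2:4][C@@H:3]12>>C[C@H]1C[C:1](O)=[CH:4][CH2:3]1`. Sorted by what happens to the bonds, this step stands with steps that start from one molecule, from two public data sets, recomputed at one level, in which likewise a carbon-hydrogen bond forms, a carbon-carbon bond breaks, a carbon-hydrogen bond breaks and a carbon-carbon single bond becomes a double bond. For the class it counts which bonds change and which of them share an atom, nothing else in the molecule; no member has more than 10 non-hydrogen atoms. The reactant is a bicyclic alcohol of six carbons: a three-membered ring of C1, C3 and C4 shares the C1-C3 bond with a four-membered ring, whose two further members are a methylene carbon on C1 and a methine carbon on C3 that carries the methyl group. C1 is a bridgehead carbon bearing the hydroxyl group and no hydrogen. C3, the other bridgehead, bears one hydrogen. C4, the one-carbon bridge, is a methylene carbon, and H4 is one of its two hydrogens. The C4-H4 bond breaks and the C3-H4 bond forms. In the same step the C1-C3 bond breaks, and C1-C4 rises to a double bond. At the saddle point, C1, C3, C4 and H4 form a ring of four atoms. The product is an enol with a new five-membered ring: C1 bears the hydroxyl group on the double bond, C4 bears one hydrogen, and C3 is a methylene carbon with the former H4 as one of its hydrogens. In this class one molecule passes through the saddle point; its barriers here are measured from the minimum at the reactant end of the path, at B3LYP-D3(BJ)/def2-SVP, gas phase, on that level's own geometries and harmonic frequencies. To the electronic barrier is added the change in zero-point energy, the energy that a molecule's vibrations keep even at absolute zero. A correction of -2.9 kcal/mol leads from this step's barrier of 63.9 kcal/mol in electronic energy to 61.0 kcal/mol with zero-point energy. 270 steps counted for the class: a median correction of -3.7 kcal/mol, four in five between -5.7 kcal/mol and -2.9 kcal/mol; this step's correction lies at the upper end of that range. With 3.7 kcal/mol taken off, the electronic barrier met the barrier with zero-point energy within 2.0 kcal/mol in at least four of five counted steps; the same serves for a further step of the class. The rule's answer for this step is 60.2 kcal/mol, the calculated barrier 61.0 kcal/mol; they part by 0.8 kcal/mol: inside the margin.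

How often such an estimate holds was counted on some computed cases of the class; for further cases it may hold less often.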